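Look at the board with me, and begin with what is drawn: `C=C1C(=O)OC[C@H]1[C@@H](/C=C(\C)CC(=O)C=C(C)C)[OH:7].Cn1cc[n+:9]([C:1](C)=O)c1.C[C:3](=O)[O-:8]>>C=C1C(=O)OC[C@H]1[C@@H](/C=C(\C)CC(=O)C=C(C)C)[O:7][C:1](C)=O.C[C:3](=O)[OH:8].Cn1cc[n:9]c1`. As drawn, the step is an acyl transfer from an acyl imidazolium ion to an alcohol, with a carboxylate taking the proton. Take the three partners one at a time. The substrate has a five-membered lactone ring with a methylene group on it. Next to that ring stands a carbon bearing a hydroxyl group, and you can read its bond as O7-H7. The acetyl methylimidazolium carries a formal positive charge, and its acetyl carbon C1 is bonded to the ring nitrogen N9. The acetate carries a formal negative charge on O8, which is bonded to C3. What must change? O7-C1 forms and H7-O8 forms, while C1-N9 breaks and O7-H7 breaks.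

Now put yourself in the place of somebody with no numbers. The forecaster saw the drawings, the bonds that change, the method and the questions, and no number. How high should the barrier be? The forecaster reasoned that C1 was highly electrophilic and that the cationic ring was an excellent leaving group. It reasoned that the cost would lie mainly in reorganising the ion pair and bending the acetyl group. It expected a further cost from pulling O7 in. The allylic position should slightly reduce the nucleophilicity of O7. The forecaster guessed a figure for the barrier from these costs.

And how far should the proton have moved? The forecaster argued that acetate was a much weaker base than an alkoxide. It reasoned that the developing O7-C1 bond would make the hydroxyl group strongly acidic. The forecaster expected H7 to be in flight at the saddle point and past the midpoint toward O8. It reasoned that O7 would be committed to carbon and that acetate would carry a concentrated negative charge in the gas phase. It therefore guessed a clearly stretched O7-H7 bond and a nearly formed H7-O8 bond.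

Now you get the calculation. The scale is gas-phase electronic energy, from the minimum at the start of the path; at the reactant end the molecules form a single complex. Both geometries and energies were computed with a neural network potential named OrbMol v2. The potential mimics ωB97M-V/def2-TZVPD. A small network taught on like steps at the potential's target DFT level adjusted the electronic energies and left the geometries unchanged.

How high is the barrier, then? The calculation arrives at a barrier of 9.0 kcal/mol. The blind guess of 12.0 kcal/mol for the barrier lay 3.0 kcal/mol too high. For the step as a whole you get a -15.0 kcal/mol reaction energy between the two end minima, where the products remain together as one complex. The barrier counts from one arrangement and conformer of the partners, and a lower one may exist.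

Next come the bonds. GFN2-xTB yielded the bond orders, of Wiberg's kind. What do you see at the acetyl carbon? The product has O7-C1 measuring 1.37 Å at the path's product end, and the saddle point has O7-C1 of length 1.92 Å in the transition state. The same picture carries a bond order of 0.36 for O7-C1. On the side of the ring nitrogen, the reactant has a C1-N9 length of 1.45 Å at the path's reactant end, and the saddle point has C1-N9 of length 1.52 Å in the transition structure. That bond comes with a bond order of 0.82 for C1-N9.

Now to H7. At the transition state you read a bond order of 0.38 for O7-H7 and a bond order of 0.44 for H7-O8. For the hydroxyl side, the reactant has O7-H7 measuring 1.00 Å in the path's first minimum, and the saddle point has O7-H7 measuring 1.23 Å in the transition state. The guess of 1.30 Å for O7-H7 was 0.07 Å too long. For the acetate side, the product has an H7-O8 distance of 0.98 Å at the product end, and the saddle point has an H7-O8 length of 1.19 Å at the saddle. The forecast of 1.13 Å for H7-O8 came out 0.06 Å too short. Zero-point energy is not part of the electronic energies, and a hydrogen moves in this step. The path ends with the imidazole off the carbon, and a shallow adduct in between cannot be ruled out at the reference level.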